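`C[C@@H:6](CC#N)[C:3](=O)[CH:5]=[N+:4]=[N-:8]>>C[C@@H:6](CC#N)[CH:5]=[C:3]=O.[N:4]#[N:8]`

`C[C@@H:6](C1OCCO1)[C:3](=O)[CH:5]=[N+:4]=[N-:8]>>C[C@@H:6](C1OCCO1)[CH:5]=[C:3]=O.[N:4]#[N:8]`

One class holds both reactions shown: taken from left to right as drawn, either one is a Wolff rearrangement.

The cyanomethyl member and the 1,3-dioxolan-2-yl member share one reacting core, and the labels C3, C5, C6, N4 and N8 mark the corresponding atoms in each. On the left-hand side of either reaction stands a single molecule: the carbonyl carbon C3 is bonded to C6 and to C5, and C5 carries the diazo unit of N4 and N8. On the right-hand side stand two molecules: a ketene, in which C5 is bonded to C6 and doubly to C3, and molecular nitrogen. The right-hand side has the bond C6-C5, which is absent on the left; C6-C3 and C5-N4 are gone. C3-C5, drawn single on the left, rises to a double bond, and N4-N8, drawn double on the left, is triple on the right. The one group that is changed sits on C6, itself an atom whose bonds change, and it stands there on both sides: C6 is bonded to C3 on the left and to C5 on the right. In the cyanomethyl member, a methylene carbon bearing the cyano group is attached to C6; in the 1,3-dioxolan-2-yl member, the ring carbon between the two oxygen atoms is.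

The reaction energies compared are electronic ones, from the single level B3LYP-D3(BJ)/def2-SVP; reaction energies are ranked with their signs, the more negative being the lower, and not ranked at 1.0 kcal/mol or less apart; the structures of reactants and products were optimised once, in the gas phase, and both media use them; right-hand side less left-hand side, taken between the separate, relaxed molecules of the two sides: that is either member's reaction energy.

Taken in the gas phase, the reaction energy is -21.7 kcal/mol in the cyanomethyl member's case and -23.1 kcal/mol in the 1,3-dioxolan-2-yl member's, so that the 1,3-dioxolan-2-yl member lies 1.4 kcal/mol lower.

In a conductor-like polarizable continuum model of acetonitrile the reaction energy of the cyanomethyl member is -19.3 kcal/mol and that of the 1,3-dioxolan-2-yl member -20.6 kcal/mol: a difference of 1.3 kcal/mol, and the 1,3-dioxolan-2-yl member lies lower.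

On paper, the 1,3-dioxolan-2-yl member's reaction forwards and the cyanomethyl member's backwards add up to an exchange, whose energy is the 1,3-dioxolan-2-yl member's reaction energy less the cyanomethyl member's.

As the medium changes, the cyanomethyl member's reaction energy shifts by +2.4 kcal/mol, the 1,3-dioxolan-2-yl member's by +2.5 kcal/mol; with its sign, the difference is -1.4 kcal/mol before and -1.3 kcal/mol after the change, 0.1 kcal/mol apart.

For this class the count runs over 135 pairs, which draw on 108 reactions: one reaction energy shifts by 2.5 kcal/mol and a pair's difference by 0.6 kcal/mol (median sizes); in eight pairs out of ten the difference changes by 1.0 kcal/mol at most; a lower member can be named in the gas phase in 63 pairs: in the conductor-like model of acetonitrile the same member is lower in 50, the other in none, and the call is too close in 13; this pair was itself counted.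

For one more pair from the class, take the difference as it stands in the gas phase and use that value in the conductor-like model of acetonitrile: eight pairs out of ten stay within 1.0 kcal/mol; the lower member stays the lower in 50 of 63 pairs that can be ranked; single reaction energies are shifted at least twice as much, 2.5 kcal/mol against 0.6 kcal/mol in the median; the 1.0 kcal/mol reflects how the differences scatter, not how accurate the continuum model is.

Carried over unchanged, this pair's difference would be off by 0.1 kcal/mol, within the 1.0 kcal/mol allowed; and the 1,3-dioxolan-2-yl member keeps the lower reaction energy from the gas phase to the conductor-like model of acetonitrile.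

How often such an estimate holds was counted on some computed cases of the class; for further cases it may hold less often.

B3LYP-D3(BJ)/def2-SVP puts the gas-phase reaction energies too high: on the same geometries ωB97M-V/def2-TZVP gives -32.6 kcal/mol for the cyanomethyl member and -35.0 kcal/mol for the 1,3-dioxolan-2-yl member.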